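In `CC[CH:4](CC)[CH2:8][Se@:2](C)=[O:1]`, the selenium atom Se2 carries a methyl group, the oxygen O1 and the methylene carbon C8. Next to C8 stands C4, which bears two ethyl groups and the hydrogen H4. Traced along the bonds, O1 is joined to Se2, Se2 to C8, C8 to C4 and C4 to H4. The step as drawn is `CC[CH:4](CC)[CH2:8][Se@:2](C)=[O:1]>>CC[C:4](CC)=[CH2:8].C[Se:2][OH:1]`. The step drawn here, read from left to right, is a selenoxide syn elimination. Read from the two sides, H4-O1 forms, H4-C4 breaks and C8-Se2 breaks. C4-C8 rises to a double bond in `[CH2:8]=[C:4](CC)CC`, Se2-O1 drops to a single bond, and the selenium keeps its methyl group and O1 in `C[Se:2][OH:1]`, where O1 now carries the former H4.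

The saddle point of this step and the minima on both sides were optimised at B3LYP-D3(BJ)/def2-SVP in the gas phase, and every other level here is a single point on those structures. Two questions stand open. How high is the barrier at the level of the geometry itself? What does each other level give for that barrier and for the reaction energy, and how far does each barrier lie from the one at the geometry's own level?

What follows is electronic energy at B3LYP-D3(BJ)/def2-SVP in the gas phase, with each barrier counted from the reactant at its lowest located minimum, wherever nothing else is named. On the optimised structures, the calculation puts the step at an 18.9 kcal/mol barrier in electronic energy above the reactant at its lowest located minimum at B3LYP-D3(BJ)/def2-SVP in the gas phase. For the two sides of the drawn reaction, the figure is a 0.8 kcal/mol reaction energy in electronic energy between the separate, relaxed molecules of the two sides at B3LYP-D3(BJ)/def2-SVP in the gas phase.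

The next level differs from the geometry's own level in its basis set alone. Its single points give a 21.0 kcal/mol barrier in electronic energy above the reactant at its lowest located minimum at B3LYP-D3(BJ)/6-31G(d)//B3LYP-D3(BJ)/def2-SVP in the gas phase. The two sides of the reaction come to a 3.3 kcal/mol reaction energy in electronic energy between the separate, relaxed molecules of the two sides at B3LYP-D3(BJ)/6-31G(d)//B3LYP-D3(BJ)/def2-SVP in the gas phase. With B3LYP-D3(BJ)/def2-SVP as the reference, B3LYP-D3(BJ)/6-31G(d)//B3LYP-D3(BJ)/def2-SVP gives a barrier, counted from the reactant at its lowest located minimum, that is 2.1 kcal/mol higher, in electronic energy in the gas phase.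

The two levels that remain share one basis set, which differs from both basis sets met so far, and each has a functional of its own. One of them gives a 27.4 kcal/mol barrier in electronic energy above the reactant at its lowest located minimum at ωB97M-V/def2-TZVP//B3LYP-D3(BJ)/def2-SVP in the gas phase. For the two sides of the reaction, the single points yield a 0.2 kcal/mol reaction energy in electronic energy between the separate, relaxed molecules of the two sides at ωB97M-V/def2-TZVP//B3LYP-D3(BJ)/def2-SVP in the gas phase. With B3LYP-D3(BJ)/def2-SVP as the reference, ωB97M-V/def2-TZVP//B3LYP-D3(BJ)/def2-SVP gives a barrier, counted from the reactant at its lowest located minimum, that is 8.5 kcal/mol higher, in electronic energy in the gas phase. The other level gives a 27.8 kcal/mol barrier in electronic energy above the reactant at its lowest located minimum at ωB97X-D/def2-TZVP//B3LYP-D3(BJ)/def2-SVP in the gas phase. Its single points on the two sides yield a 2.0 kcal/mol reaction energy in electronic energy between the separate, relaxed molecules of the two sides at ωB97X-D/def2-TZVP//B3LYP-D3(BJ)/def2-SVP in the gas phase. With B3LYP-D3(BJ)/def2-SVP as the reference, ωB97X-D/def2-TZVP//B3LYP-D3(BJ)/def2-SVP gives a barrier, counted from the reactant at its lowest located minimum, that is 8.9 kcal/mol higher, in electronic energy in the gas phase.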